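Notes to self on the fragmentation of `[CH:6]#[C:2][C@H:8](C=O)[CH2:9][OH:7]`. Start with the bonds. C6-H7 forms, and it is the one new bond. O7-H7 breaks and C9-C8 breaks. Around these, O7-C9 rises to a double bond, C8-C2 rises to a double bond, and the triple bond C2-C6 drops to a double bond. With labels the whole step is `O=C[C@@H:8]([C:2]#[CH:6])[CH2:9][OH:7]>>O=C[CH:8]=[C:2]=[CH2:6].[O:7]=[CH2:9]`.

Reading the reactant as drawn: C8 carries the aldehyde group, the alkyne carbon C2 and the hydroxymethyl carbon C9. The hydroxyl hydrogen H7 sits on O7, and the terminal alkyne carbon is C6. Walking H7, O7, C9, C8, C2, C6 and back to H7 covers every atom that takes part. At the saddle point these reacting atoms form a ring of six. What leaves is `[CH2:9]=[O:7]`, built from C9 and O7. What stays is the allene aldehyde `[CH2:6]=[C:2]=[CH:8]C=O`, with the former H7 now on C6.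

Questions to keep open while going through the numbers. How high is the barrier for this step? How does the number differ once the level is changed? Where do the products lie against the reactant?

Bookkeeping before any energy: energies are given in electronic energy at B3LYP-D3(BJ)/def2-SVP in the gas phase, unless something else is named, and a barrier is counted from the minimum at the reactant end of the path. The saddle point and the minima on both sides were optimised at that level, and every other level is a single point on those structures.

At the geometry's own level the step has a barrier in electronic energy above the minimum at the reactant end of the path at B3LYP-D3(BJ)/def2-SVP in the gas phase that comes to 33.4 kcal/mol. The end points are separated by a 4.3 kcal/mol reaction energy in electronic energy between the minima at the two ends of the path at B3LYP-D3(BJ)/def2-SVP in the gas phase.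

Next, the same name with the dispersion term left off. Here the calculation gives a barrier in electronic energy above the minimum at the reactant end of the path at B3LYP/def2-SVP//B3LYP-D3(BJ)/def2-SVP in the gas phase that comes to 34.3 kcal/mol. As for the shift, in electronic energy in the gas phase, the change from B3LYP-D3(BJ)/def2-SVP to B3LYP/def2-SVP//B3LYP-D3(BJ)/def2-SVP moves the barrier, counted from the minimum at the reactant end of the path, by 0.9 kcal/mol, which counts as about the same. The product side comes with a 3.1 kcal/mol reaction energy in electronic energy between the minima at the two ends of the path at B3LYP/def2-SVP//B3LYP-D3(BJ)/def2-SVP in the gas phase.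

Then come the two levels with the other basis set. For one of them I note a barrier in electronic energy above the minimum at the reactant end of the path at M06-2X/def2-TZVP//B3LYP-D3(BJ)/def2-SVP in the gas phase that comes to 41.3 kcal/mol. Against the starting level, in electronic energy in the gas phase, the change from B3LYP-D3(BJ)/def2-SVP to M06-2X/def2-TZVP//B3LYP-D3(BJ)/def2-SVP raises the barrier, counted from the minimum at the reactant end of the path, by 7.9 kcal/mol. The two ends of the path are set apart by an 11.3 kcal/mol reaction energy in electronic energy between the minima at the two ends of the path at M06-2X/def2-TZVP//B3LYP-D3(BJ)/def2-SVP in the gas phase.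

For the remaining level the single points yield a barrier in electronic energy above the minimum at the reactant end of the path at ωB97M-V/def2-TZVP//B3LYP-D3(BJ)/def2-SVP in the gas phase that comes to 41.9 kcal/mol. Its products come with a 9.4 kcal/mol reaction energy in electronic energy between the minima at the two ends of the path at ωB97M-V/def2-TZVP//B3LYP-D3(BJ)/def2-SVP in the gas phase. For the shift, in electronic energy in the gas phase, the change from B3LYP-D3(BJ)/def2-SVP to ωB97M-V/def2-TZVP//B3LYP-D3(BJ)/def2-SVP raises the barrier, counted from the minimum at the reactant end of the path, by 8.5 kcal/mol.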